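`COC[C@:6]1(F)[CH:1]=[CH:5][C:4]1=O`

Look at the drawing with me and start with the four-membered ring. What sits on C6? A fluorine and a methoxymethyl group, both on the one ring carbon. C4, its neighbour, is the carbonyl carbon. And C1 and C5? They are the two carbons of the ring double bond, each with one hydrogen, C1 next to C6 and C5 next to C4.

Here is the step as drawn: `COC[C@:6]1(F)[CH:1]=[CH:5][C:4]1=O>>COC/[C:6](F)=[CH:1]/[CH:5]=[C:4]=O`. The step drawn here, read from left to right, is an electrocyclic ring opening of a cyclobutenone to a vinylketene.

Which bonds change? Compare the two sides and you can read it off yourself. C4-C6 breaks, and the ring is gone. C4-C5 rises to a double bond, which gives the ketene end with its carbonyl oxygen on C4. C1-C6 rises to a double bond, now carrying the fluorine and the methoxymethyl group. C5-C1 drops to a single bond.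

Now the calculation. The saddle point and the minima on both sides were optimised at B3LYP-D3(BJ)/def2-SVP in the gas phase. Every other level you meet here is a single point on those geometries. So you have three open questions. How high is the barrier at the level of the geometry? What do the other levels give? And how far does each of them stand from the level of the geometry?

Before any energy, the convention: the level is B3LYP-D3(BJ)/def2-SVP in the gas phase and the energies are given in electronic energy, unless something else is named; a barrier is counted from the reactant at its lowest located minimum.

How high is the saddle point, then? The step has a 32.7 kcal/mol barrier in electronic energy above the reactant at its lowest located minimum at B3LYP-D3(BJ)/def2-SVP in the gas phase.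

Now take the five other levels, one functional after another, and within a functional one basis set after another. The calculation arrives at a 33.5 kcal/mol barrier in electronic energy above the reactant at its lowest located minimum at B3LYP/def2-SVP//B3LYP-D3(BJ)/def2-SVP in the gas phase. Next comes a 32.6 kcal/mol barrier in electronic energy above the reactant at its lowest located minimum at B3LYP-D3(BJ)/6-31G(d)//B3LYP-D3(BJ)/def2-SVP in the gas phase. With a new name on the level, you have a 35.5 kcal/mol barrier in electronic energy above the reactant at its lowest located minimum at M06-2X/def2-TZVP//B3LYP-D3(BJ)/def2-SVP in the gas phase. The last name brings two cases, and its first is a 37.4 kcal/mol barrier in electronic energy above the reactant at its lowest located minimum at ωB97X-D/6-311+G(d,p)//B3LYP-D3(BJ)/def2-SVP in the gas phase. Its second is a 37.7 kcal/mol barrier in electronic energy above the reactant at its lowest located minimum at ωB97X-D/def2-SVP//B3LYP-D3(BJ)/def2-SVP in the gas phase.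

What about the two ends of the step? You start from a reaction energy in electronic energy between the separate, relaxed molecules of the two sides at B3LYP-D3(BJ)/def2-SVP in the gas phase that comes to -8.2 kcal/mol. Beside it stands a reaction energy in electronic energy between the separate, relaxed molecules of the two sides at B3LYP/def2-SVP//B3LYP-D3(BJ)/def2-SVP in the gas phase that comes to -8.5 kcal/mol. Next comes a reaction energy in electronic energy between the separate, relaxed molecules of the two sides at B3LYP-D3(BJ)/6-31G(d)//B3LYP-D3(BJ)/def2-SVP in the gas phase that comes to -6.9 kcal/mol. Then you have a reaction energy in electronic energy between the separate, relaxed molecules of the two sides at M06-2X/def2-TZVP//B3LYP-D3(BJ)/def2-SVP in the gas phase that comes to -7.3 kcal/mol. The step also shows a reaction energy in electronic energy between the separate, relaxed molecules of the two sides at ωB97X-D/6-311+G(d,p)//B3LYP-D3(BJ)/def2-SVP in the gas phase that comes to -3.5 kcal/mol. The list closes with a reaction energy in electronic energy between the separate, relaxed molecules of the two sides at ωB97X-D/def2-SVP//B3LYP-D3(BJ)/def2-SVP in the gas phase that comes to -3.8 kcal/mol.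

Back to the barrier, and to the third question, in the same order. Take the dispersion term on its own: at B3LYP-D3(BJ)/def2-SVP, in electronic energy, the D3(BJ) dispersion term moves the barrier, counted from the reactant at its lowest located minimum, by 0.8 kcal/mol, which counts as about the same. For the change of basis set, going from B3LYP-D3(BJ)/def2-SVP to B3LYP-D3(BJ)/6-31G(d)//B3LYP-D3(BJ)/def2-SVP, in electronic energy in the gas phase, moves the barrier, counted from the reactant at its lowest located minimum, by 0.1 kcal/mol, which counts as about the same. Turn to the next name, and going from B3LYP-D3(BJ)/def2-SVP to M06-2X/def2-TZVP//B3LYP-D3(BJ)/def2-SVP, in electronic energy in the gas phase, raises the barrier, counted from the reactant at its lowest located minimum, by 2.8 kcal/mol. With the large basis set of the last name, going from B3LYP-D3(BJ)/def2-SVP to ωB97X-D/6-311+G(d,p)//B3LYP-D3(BJ)/def2-SVP, in electronic energy in the gas phase, raises the barrier, counted from the reactant at its lowest located minimum, by 4.7 kcal/mol. And for its second case, going from B3LYP-D3(BJ)/def2-SVP to ωB97X-D/def2-SVP//B3LYP-D3(BJ)/def2-SVP, in electronic energy in the gas phase, raises the barrier, counted from the reactant at its lowest located minimum, by 5.0 kcal/mol.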